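`C[N:1]1C[CH:5]([OH:4])[CH2:7]1`

Which bonds have to be made and broken among N1, C5, C7 and O4? You read it from the reaction as drawn: `C[N:1]1C[CH:5]([OH:4])[CH2:7]1>>C[N:1]1C[C@H:5]1[CH2:7][OH:4]`. A class here gathers steps in which the same bonds change; in this step a carbon-nitrogen bond forms, a carbon-oxygen bond forms, a carbon-nitrogen bond breaks and a carbon-oxygen bond breaks; its fellow members are steps that start from one molecule, from two public data sets, recomputed here. Of a structure only the changing bonds, and which of them have an atom in common, decide on membership; 9 non-hydrogen atoms is the largest member's size.

What do you have on the left? A neutral azetidine: a saturated four-membered ring of N1, an unlabelled methylene carbon, C5 and C7. N1 carries a methyl group. C5 carries one hydrogen and the hydroxyl group with O4, and C7 is the ring's other methylene carbon, bonded to N1 and C5. Which bond does nitrogen give up? N1-C7 breaks, and N1-C5 forms in its place. And the oxygen? C5-O4 breaks, and C7-O4 forms. What do you get on the right? An aziridine, a new three-membered ring of N1, C5 and the unlabelled methylene carbon. C5 now bears one hydrogen and a hydroxymethyl arm, which is C7 with O4 on it, and it is drawn as a stereocentre with a defined configuration.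

The two barriers told here count from the minimum at the reactant end of the path; in this class one molecule passes through the saddle point; all at B3LYP-D3(BJ)/def2-SVP in the gas phase, the geometries and harmonic frequencies too. At absolute zero the vibrations still hold energy, the zero-point energy; its change up to the saddle point corrects the electronic barrier. A correction of -3.8 kcal/mol leads from this step's barrier of 92.2 kcal/mol in electronic energy to 88.4 kcal/mol with zero-point energy. 104 of this class's steps give a median correction of -4.0 kcal/mol; their middle four fifths span -4.6 kcal/mol to -2.8 kcal/mol; the step told here lies inside that range. To estimate a further step of this class, take 4.0 kcal/mol off its electronic barrier and expect to be within 1.2 kcal/mol, as for at least four in five counted steps. The rule's answer for this step is 88.2 kcal/mol, the calculated barrier 88.4 kcal/mol; they part by 0.2 kcal/mol: inside the margin.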